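`Cl[C:8]([CH:5]=[C:4]=[O:3])=[O:10].C1CC1[CH:9]=[O:2]>>Cl[C:8]1=[CH:5][C:4](=[O:3])[O:2][C@@H:9](C2CC2)[O:10]1`

`Cl[C:8]([CH:5]=[C:4]=[O:3])=[O:10].[CH2:9]=[O:2]>>Cl[C:8]1=[CH:5][C:4](=[O:3])[O:2][CH2:9][O:10]1`

As drawn, from left to right, either reaction is a [4+2] cycloaddition of an alpha-oxoketene with a carbonyl compound to a 1,3-dioxin-4-one.

Take the hydrogen member, replace one hydrogen on the aldehyde carbon C9 with a cyclopropyl ring, and you have the cyclopropyl member. The carbonyl partner is formaldehyde in the hydrogen member and cyclopropanecarbaldehyde in the cyclopropyl member; in each, C9 is double-bonded to O2. The other partner is one molecule in both reactions, a ketene that also carries an acid chloride: C8 holds the chlorine and a double bond to O10, C5 is the CH in the middle, and C4 is the ketene carbon, double-bonded to O3.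

In both reactions two bonds form, O10-C9 and C4-O2. C9-O2 drops to a single bond, as do O10-C8 and C5-C4, while C8-C5 rises to a double bond. No atom leaves. The changed group sits directly on C9, an atom that gains a bond.

Each product is a six-membered ring. C9 lies between the ring oxygens O2 and O10, chlorine stays on C8, and O3 is the carbonyl oxygen on C4. In the hydrogen member's product, C9 is a methylene carbon; in the cyclopropyl member's product, it bears one hydrogen and the cyclopropyl ring and is drawn as a stereocentre.

Each structure is the one optimised at B3LYP-D3(BJ)/def2-SVP, whatever the level of its energy; the kind of energy and the medium stay the same throughout: electronic energy, in the gas phase; either member's barrier starts from the separated molecules; which barrier is the lower is said only for gaps over 1.0 kcal/mol.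

At M06-2X/def2-TZVP, the cyclopropyl member has a barrier of 2.8 kcal/mol and the hydrogen member one of 5.9 kcal/mol; the gap is 3.1 kcal/mol, and the lower barrier is the cyclopropyl member's.

The barriers at ωB97M-V/def2-TZVP are 2.4 kcal/mol for the cyclopropyl member and 5.1 kcal/mol for the hydrogen member: the two lie 2.7 kcal/mol apart, and the cyclopropyl member has the lower barrier.

Going from M06-2X/def2-TZVP to ωB97M-V/def2-TZVP, the barrier of the cyclopropyl member moves by -0.4 kcal/mol, that of the hydrogen member by -0.8 kcal/mol; the gap between the two, counted as the hydrogen member's barrier less the cyclopropyl member's, changes from +3.1 kcal/mol to +2.7 kcal/mol, by 0.4 kcal/mol.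

Taking the counted pairs of the class together, 628 pairs of 377 reactions, the same change of level moves a barrier by 1.3 kcal/mol in the median and a pair's gap by 0.3 kcal/mol, sizes without sign; eight of ten gaps move by 0.6 kcal/mol or less; counted over the 302 pairs whose gap is called at M06-2X/def2-TZVP: the same order at ωB97M-V/def2-TZVP in 245, the other order in none, too close to call in 57; this pair is among those counted.

Should a further pair of this class come up, carry the gap over from M06-2X/def2-TZVP to ωB97M-V/def2-TZVP unchanged and allow 0.6 kcal/mol, which covers eight cases of ten; a single barrier is another matter: its median move, 1.3 kcal/mol, is at least twice the gap's, 0.3 kcal/mol; the 0.6 kcal/mol comes from the spread of the gaps' moves and says nothing of the error of either level.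

The gap of this pair moves by 0.4 kcal/mol, which lies within the 0.6 kcal/mol that covers eight cases of ten; and the order stands: the lower barrier is the cyclopropyl member's at M06-2X/def2-TZVP and at ωB97M-V/def2-TZVP.

How often such an estimate holds was counted on some computed cases of the class; for further cases it may hold less often.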